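`[CH:4]#[N+:6][NH-:5].O=S(=O)(c1ccc(Cl)cc1)[C:2]#[N:8]`

Notes to self on one step, reading the structures before anything else. The left partner is a chain of three heavy atoms. C4 carries one hydrogen and is drawn triple-bonded to N6, N6 in the middle carries the formal plus charge, and N5 at the other end carries one hydrogen and the formal minus charge. In the right partner, C2 is drawn triple-bonded to N8, and N8 has no other substituent. C2 also bears a sulfonyl group, whose sulfur holds two oxygens and a benzene ring with a chlorine para to the sulfur. So the sulfonyl group sits directly on a reacting carbon, and the chlorine stands out on the ring, away from the reacting atoms.

The whole step as drawn: `[CH:4]#[N+:6][NH-:5].O=S(=O)(c1ccc(Cl)cc1)[C:2]#[N:8]>>O=S(=O)(c1ccc(Cl)cc1)[c:2]1[nH:5][n:6][cH:4][n:8]1`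

Two bonds form: C4-N8 and N5-C2. Each joins one end of the three-atom chain to one end of the N8-C2 unit. The product has a five-membered ring, which runs C2, N5, N6, C4, N8 and back to C2. The hydrogens stay on N5 and C4, and the sulfonyl group stays on C2.

The step drawn here, read from left to right, is a 1,3-dipolar cycloaddition of a nitrile imine to a nitrile.

For the energies in these notes, barriers are counted from the complex of the two partners; unless something else is named they are given in electronic energy, in the gas phase, at B3LYP-D3(BJ)/def2-SVP. Bond orders are Wiberg bond orders in the IAO basis.

Now the atom pairs of the two new bonds, C4 with N8 and N5 with C2: at 26% of the stretch of the path in which the bonds change the electronic energy at B3LYP-D3(BJ)/def2-SVP in the gas phase is 7.0 kcal/mol above the complex of the two partners, with C4-N8 at 2.49 Å (bond order 0.14), N5-C2 at 2.16 Å (0.23).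

Where does the transition state lie? The transition state comes at 32% of the stretch of the path in which the bonds change.

How far have the bond changes come there? Judged by how far the bond changes have come at the transition state, 19% on average (under 40% early, over 60% late), the transition state is early; the per cent of the stretch says where it lies on the way, which is another measure.

And how high is it? The calculation gives a barrier in electronic energy above the complex of the two partners at B3LYP-D3(BJ)/def2-SVP in the gas phase that comes to 7.3 kcal/mol, and right beside it stands a barrier in electronic energy above the complex of the two partners at ωB97M-V/def2-TZVP//B3LYP-D3(BJ)/def2-SVP in the gas phase that comes to 7.9 kcal/mol.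

The path runs in one stage.

Back to the same atom pairs past the saddle point, C4 with N8 and N5 with C2: at 49% of the stretch of the path in which the bonds change the electronic energy at B3LYP-D3(BJ)/def2-SVP in the gas phase is 3.0 kcal/mol above the complex of the two partners, with C4-N8 at 2.21 Å (bond order 0.41), N5-C2 at 1.86 Å (0.54).

At 49% of that stretch the path is not yet at its end: the energy there lies 86.3 kcal/mol above the minimum at the product end of the path. The path as a whole has a reaction energy of -83.3 kcal/mol in electronic energy between the minima at the two ends of the path at B3LYP-D3(BJ)/def2-SVP in the gas phase.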